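`Br[C:4]([CH:3]=[CH2:7])=[CH2:8].NC(=O)[CH:9]=[CH2:2]`

We have two bonds to make, C7-C2 and C8-C9, and none to break outright. C7-C3, C4-C8 and C2-C9 each drop to a single bond, and C3-C4 rises to a double bond. We write the whole change for the bromo member as `Br[C:4]([CH:3]=[CH2:7])=[CH2:8].NC(=O)[CH:9]=[CH2:2]>>NC(=O)[C@H:9]1[CH2:8][C:4](Br)=[CH:3][CH2:7][CH2:2]1`, with the diene `C=CC(=C)Br` meeting the amide `C=CC(N)=O`. The methyl member runs as `C[C:4]([CH:3]=[CH2:7])=[CH2:8].NC(=O)[CH:9]=[CH2:2]>>C[C:4]1=[CH:3][CH2:7][CH2:2][C@H:9](C(N)=O)[CH2:8]1`, and its diene is `C=CC(=C)C`.

One group is all that we have changed, and it stands on C4. C4 is an end of neither new bond. It is bonded directly to C8, an end of C8-C9, and C3 stands between it and C7, an end of C7-C2. Its own two bonds, C3-C4 and C4-C8, both change order. We put the open matters up as questions. What does swapping the group do to the barrier? Does anything move at C8-C9, the new bond next door? Does anything move at C7-C2, one atom further off? And where does each step end?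

Energies now need a convention. Unless something else is named, an energy here is an electronic energy at ωB97M-V/def2-TZVP on geometries from B3LYP-D3(BJ)/def2-SVP in the gas phase, and a barrier is counted from the separated molecules. In the calculation, from the methyl member to the bromo member the barrier in electronic energy above the separated molecules at ωB97M-V/def2-TZVP//B3LYP-D3(BJ)/def2-SVP in the gas phase goes down by 2.0 kcal/mol, from 18.4 kcal/mol to 16.4 kcal/mol.

Now we look at the two transition states, each exo and with the amide carbonyl s-cis to the C2-C9 double bond, with the reacting atoms in a ring of six atoms. For bonds and atoms on the board, the bond orders are of Wiberg's kind, in the IAO basis and the charges are IAO charges, at B3LYP-D3(BJ)/def2-SVP. C8-C9 is the new bond beside the group. How long is it in each member, and how does it stand against C7-C2? C7-C2 at the transition state of the bromo member, 2.14 Å, is shorter than C8-C9, 2.39 Å. On the other side of the board, C7-C2 at the transition state of the methyl member, 2.11 Å, is shorter than C8-C9, 2.41 Å.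

Now we set the members against each other, distance by distance and atom by atom, with C2, C7, C8 and C9 in view. The two members are about the same in the C7-C2 distance, the C8-C9 distance, the charge on C7, the charge on C8, the charge on C2 and the charge on C9, all at the transition state. How far along the path do the saddle points stand? Along the path, the transition state is early in both members.

We turn to the other end of the step. The ring of six atoms is closed, C3-C4 is the double bond in it, and the group is still on C4. For the whole step, the reaction energy in electronic energy between the separate, relaxed molecules of the two sides at ωB97M-V/def2-TZVP//B3LYP-D3(BJ)/def2-SVP in the gas phase for the bromo member, -48.4 kcal/mol, is lower than that for the methyl member, -47.1 kcal/mol. We also write on the board that the barrier in electronic energy above the separated molecules at B3LYP-D3(BJ)/def2-SVP in the gas phase for the methyl member, 11.8 kcal/mol, is higher than that for the bromo member, 10.0 kcal/mol.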